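What leaves this bicyclic molecule, and what does each side of the step look like?

Start with the reacting carbons in `CO[C@@]1(C)C[C@:5]2(C)[N:7]=[N:6][C@H:8]1[N:3]=[N:1]2>>CO[C@@]1(C)C[C:5](C)=[N:7][N:6]=[CH:8]1.[N:3]#[N:1]`: C5 carries a methyl group and a methylene group, while C8 carries a hydrogen and is bonded to a ring carbon that holds a methoxy group and a methyl group. The step drawn here, read from left to right, is a retro-Diels-Alder loss of dinitrogen from the bicyclic adduct of an azine and an alkene.

The left side is one molecule, a bicycle with C5 and C8 as its bridgeheads. Three bridges of two atoms each join them: N1 and N3, N6 and N7, and the methylene group with the carbon bearing the methoxy group. The right side is two molecules. One is dinitrogen, made of N1 and N3. The other is a six-membered ring of four carbons and two nitrogens, N6 and N7. C5-N1 and N3-C8 break. No new bond joins atoms that were apart on the left. N1-N3 is a double bond on the left and the triple bond of dinitrogen on the right. C5-N7 rises to a double bond. C8-N6 rises to a double bond. N6-N7 drops to a single bond.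

A reaction energy is the difference between the separate, relaxed molecules of the two sides; the comparison is of electronic energies in the gas phase; only the level of the energy changes: the geometries are those of B3LYP-D3(BJ)/def2-SVP. This step's reaction energy reads -37.4 kcal/mol at B3LYP/def2-SVP and -31.8 kcal/mol at B3LYP-D3(BJ)/def2-SVP: the reaction energy shifts by +5.6 kcal/mol. In this class, with 538 steps counted, the shift has its median at +5.4 kcal/mol; +4.8 kcal/mol to +5.9 kcal/mol holds eight of ten; this step, one of those counted, lies inside that span. For a further step of this class, its reaction energy at B3LYP/def2-SVP plus 5.4 kcal/mol stands for the one at B3LYP-D3(BJ)/def2-SVP, give or take 0.6 kcal/mol, as far as that span reaches from the median; that margin is on the change of level alone. For this step the rule yields -37.4 kcal/mol plus 5.4 kcal/mol, that is -32.0 kcal/mol, where B3LYP-D3(BJ)/def2-SVP gives -31.8 kcal/mol, 0.2 kcal/mol away, inside the margin.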